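The structures come first: `c1(Oc2c[c:3]([cH:11][cH:2][n:5]2)[O:7][CH2:8][CH:4]=[CH2:1])c2c(ncnc2N)n(n1)C1CCC(CC1)(F)F>>n1cnc(c2c(nn(C3CCC(F)(CC3)F)c12)OC1[N:5]=[CH:2][C@@H:11]([C:3](C=1)=[O:7])[CH2:1][CH:4]=[CH2:8])N`. The forecaster reasoned at once that the six-membered pyridine ring would bear the cost of this step. The step is a Claisen rearrangement of an allyl aryl ether.

In the reactant the allyl chain runs C1, C4, C8 and is tied through C8 to O7, and O7 is bonded to the ring carbon C3. C11 is the ring carbon next to C3 and carries a hydrogen. C2 lies beyond it, next to the ring nitrogen N5. The rest of the molecule, a fused ring system with a difluorocyclohexyl group, is joined through a second ether oxygen to the ring carbon on the other side of N5. Between the two drawings C1-C11 forms and C8-O7 breaks. O7-C3 becomes double, C4-C8 becomes double and C2-N5 becomes a double bond. C1-C4, C3-C11 and C11-C2 each drop to a single bond. In the product C3 is a carbonyl carbon and C11 has four single bonds.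

The forecaster thought the loss of aromatic ring character would dominate the cost. It reasoned that the new carbonyl would repay that loss only in part. The ring nitrogen was thought to pull electron density from the oxygen. That pull should help the cleavage of the carbon-oxygen bond, but it should also make C11 a weaker nucleophile. The forecaster judged the barrier to be close to that of simple allyl aryl ethers. It should be slightly above them because the product would be a high-energy imine-enone. The forecaster pictured carbon-oxygen cleavage running ahead of carbon-carbon bond formation. The weak allylic ether bond should stretch first, so C8-O7 was expected to be stretched and C1-C11 was expected to be longer than it.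

A neural network potential named OrbMol v2 yielded both geometries and energies. Gas-phase electronic energy is meant, measured from the path's first minimum. The calculation puts the step at a barrier of 41.4 kcal/mol. The blind forecast of 38.0 kcal/mol for the barrier ended up 3.4 kcal/mol too low. The overall step has a reaction energy of 13.3 kcal/mol from one end of the path to the other. The path was followed from one initial conformer.

The saddle point can now be read bond by bond, and the Wiberg bond orders are those of GFN2-xTB. Within the pyridine ring, the computed structure has C3-C11 with a bond order of 1.17 at the saddle point, C11-C2 with a bond order of 1.27 and C2-N5 with a bond order of 1.55. The link from the ring to O7 appears as O7-C3 with a bond order of 1.43. Across the three carbons of the allyl unit, the saddle point shows C4-C8 with a bond order of 1.49 and C1-C4 with a bond order of 1.46. The two bonds that form and break carry C1-C11 with a bond order of 0.35 and C8-O7 with a bond order of 0.31.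

Now the lengths. For the breaking bond, the reactant has a C8-O7 separation of 1.43 Å at the path's reactant end, and the saddle point has C8-O7 of length 2.08 Å in the transition structure. The forecast of 2.15 Å for C8-O7 turned out 0.07 Å too long. The forming bond appears in the product as C1-C11 measuring 1.56 Å at the end of the path, and the saddle point has C1-C11 at 2.17 Å in the transition structure. The forecast of 2.35 Å for C1-C11 turned out 0.18 Å too long. The potential stands in for ωB97M-V/def2-TZVPD. A correction fitted to DFT on similar steps lowered the energy of the saddle point by three tenths of a kcal/mol.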